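Start from the drawing: `Fc1cc(F)cc([C:6](/[CH:3]=[CH:2]\[CH:9]=[CH2:8])=[O:4])c1>>Fc1cc(F)cc([C:6]2=[CH:3][CH:2]=[CH:9][CH2:8][O:4]2)c1`. As drawn, from left to right, this step is a 6 pi electrocyclic ring closure.

The reactant is an open-chain ketone. Its carbonyl carbon C6 carries an aryl ring with a fluorine at each of the two meta positions, so neither fluorine sits on a reacting atom. Each stands two ring bonds away from the ring carbon attached to C6. That aryl ring is the one group on the reacting atoms beyond hydrogen. The carbonyl oxygen O4 bears nothing further. The other side of C6 holds a chain of four carbons. C3 and C2 share a double bond, drawn cis, with C6 and C9 on the same side of it. A single bond joins C2 to C9, and C9 shares a double bond with C8, a methylene end. C3, C2 and C9 each carry one hydrogen, and C8 carries two. Three double bonds thus alternate with single bonds along the six atoms O4, C6, C3, C2, C9 and C8, and the two ends of that line are O4 and C8.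

C8-O4 is the one new bond, and nothing breaks outright. C8-C9 drops to a single bond, C9-C2 rises to a double bond, C2-C3 drops to a single bond, C3-C6 rises to a double bond and C6-O4 drops to a single bond. No hydrogen moves, and the aryl ring keeps all its bonds. New in the product is a six-membered ring of one oxygen and five carbons: the ketone has become a ring ether, with O4 bonded to C6 and C8, C8 a ring methylene, and C6 a ring carbon bearing the aryl group.

Counted from the reactant at its lowest located minimum: electronic energies, gas phase, geometries from B3LYP-D3(BJ)/def2-SVP throughout. Between B3LYP-D3(BJ)/def2-SVP and ωB97M-V/def2-TZVP this step's barrier moves by +0.8 kcal/mol: from 21.3 kcal/mol to 22.1 kcal/mol. The 171 steps of its class computed alike show +1.8 kcal/mol in the median for that change, eight of ten between +1.0 kcal/mol and +3.1 kcal/mol: this step lies under the lower end of that span. In eight of ten or more of these steps the class's median, added to the barrier at B3LYP-D3(BJ)/def2-SVP, gave the barrier at ωB97M-V/def2-TZVP to within 1.3 kcal/mol: on a next step of the class computed alike allow for that much. On this step itself 21.3 kcal/mol with the median added gives 23.1 kcal/mol, 1.0 kcal/mol from the 22.1 kcal/mol at ωB97M-V/def2-TZVP: within that allowance.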